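What happens when the sulfur ring of this ester opens, and how high is the way across?

Let us begin with the drawing, and take it slowly: `COC(=O)[C:8]1=[CH:4][CH:9]=[CH:6][CH2:7][S:1]1>>COC(=O)[C:8](/[CH:4]=[CH:9]\[CH:6]=[CH2:7])=[S:1]`. On the left, the ester group sits on C8, a ring carbon bonded to S1 and double-bonded to C4. The other neighbour of S1 is C7, a methylene carbon, and C7 is joined to C6. The ring has six atoms as drawn. Going round from S1, it runs through C8, C4, C9, C6 and C7, with a second double bond between C9 and C6. The ester group thus stands right next to sulfur, while C7 carries two hydrogens and nothing else beyond its ring bonds.

On the right, the ring is gone. S1-C7 breaks, and that is the one bond drawn as breaking. S1-C8 rises to a double bond, so C8 now bears sulfur, the ester group and the chain. C9-C4 rises to a double bond and C7-C6 rises to a double bond, while C4-C8 drops to a single bond and C6-C9 drops to a single bond. On this side C7 is a methylene end.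

The step drawn here, read from left to right, is a six-electron ring opening of a 2H-thiopyran, in which the bond from sulfur to the saturated ring carbon breaks, to an open-chain thiocarbonyl compound with a cis middle double bond.

What should one look for from the structures alone? The forecaster reasoned that a carbon-sulfur double bond would be a weak replacement for the lost sigma bond. It reasoned that the open chain should therefore lie above the ring. It judged that conjugation with the ester group should offset only part of that cost, and it inferred a barrier height from this balance. The forecaster expected a late transition state that should resemble the product. It reasoned that nothing else should change once the ring bond has broken, so a single stage through one saddle point should follow.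

Now to the calculation. Here the level is B3LYP-D3(BJ)/def2-SVP in the gas phase, energies are told in electronic energy and a barrier is measured from the minimum at the reactant end of the path, save where something else is named. By bond order is meant the Wiberg bond order in the IAO basis, by charge the IAO charge. Keep your eye on S1-C7: at 24% of the stretch of the path in which the bonds change, the electronic energy at B3LYP-D3(BJ)/def2-SVP in the gas phase is 17.4 kcal/mol above the minimum at the reactant end of the path, with S1-C7 at 2.17 Å (bond order 0.83).

Where does the transition state lie? The transition state lies at 72% of the stretch of the path in which the bonds change. On its position, the blind forecast that the transition state would be late holds: early or late is judged here by the bond order: the breaking bond has come 77% of its way at the transition state (early under 40%, late over 60%), which makes it late; the place on the way, in per cent of the stretch, is a second measure.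

How high is that saddle point? One figure is a barrier of 35.8 kcal/mol at ωB97M-V/def2-TZVP//B3LYP-D3(BJ)/def2-SVP in the gas phase, in electronic energy, above the minimum at the reactant end of the path. For the path itself, the figure is a barrier of 28.5 kcal/mol at B3LYP-D3(BJ)/def2-SVP in the gas phase, in electronic energy, above the minimum at the reactant end of the path. The blind forecast of 28.0 kcal/mol for the barrier in electronic energy above the minimum at the reactant end of the path at B3LYP-D3(BJ)/def2-SVP in the gas phase was 0.5 kcal/mol too low, which counts as a hit.

How many stages does the profile have? The blind forecast that the path would run in one stage holds: the path runs in one stage.

Return to S1-C7 now: at 99% of the stretch of the path in which the bonds change, the electronic energy at B3LYP-D3(BJ)/def2-SVP in the gas phase is 27.3 kcal/mol above the minimum at the reactant end of the path, with S1-C7 at 2.88 Å (bond order 0.14). From the point at 99% of that stretch the energy has 2.4 kcal/mol yet to fall to the minimum at the product end of the path. The ring opening carries a reaction energy of 24.9 kcal/mol at B3LYP-D3(BJ)/def2-SVP in the gas phase, in electronic energy, between the minima at the two ends of the path.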